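What sits on the reacting atoms? In `c1ccc([N-:3][N+:5]#[CH:8])cc1` the phenyl ring is bonded to N3, which carries the formal negative charge, while N5 carries the positive one and C8 bears a single hydrogen. In `CO/[CH:1]=[CH:7]/C` the methoxy group is on C1 and the methyl group on C7. The step as drawn is `c1ccc([N-:3][N+:5]#[CH:8])cc1.CO/[CH:1]=[CH:7]/C>>CO[C@@H:1]1[CH:8]=[N:5][N:3](c2ccccc2)[C@H:7]1C`. As drawn, from left to right, this step is a 1,3-dipolar cycloaddition of a nitrile imine to an alkene.

Two bonds form, C8-C1 and N3-C7, and they close a ring of five atoms. C1-C7 drops to a single bond, and C8-N5, drawn triple, is double in the product.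

What could be foreseen from this alone? The forecaster reasoned that N3 would be the electron-rich end of the dipole and C8 the electrophilic end. The forecaster reasoned that the methoxy group would push electron density onto C7, leaving C1 the electrophilic carbon. It judged that joining C8 to C1 and N3 to C7 would mismatch the polarity of the partners. The forecaster expected that mismatch to raise the barrier, while the reactivity of the dipole should keep it in check. It expected the reaction energy to come from trading two pi bonds and a high-energy dipole for two new single bonds, and it thought the lost conjugation of the enol ether would count for little.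

So how high is the barrier, and high in what sense? What follows is electronic energy at ωB97M-V/def2-TZVP on geometries from B3LYP-D3(BJ)/def2-SVP in the gas phase, with each barrier counted from the separated molecules, wherever nothing else is named. On that count the calculation finds a 9.6 kcal/mol barrier in electronic energy above the separated molecules at ωB97M-V/def2-TZVP//B3LYP-D3(BJ)/def2-SVP in the gas phase. The blind forecast of 12.0 kcal/mol for the barrier in electronic energy above the separated molecules at ωB97M-V/def2-TZVP//B3LYP-D3(BJ)/def2-SVP in the gas phase was 2.4 kcal/mol too high.

Is that bare figure the one to quote? Zero-point energy comes next, and with it the saddle point stands at a 10.3 kcal/mol barrier in electronic energy with zero-point energy above the separated molecules at ωB97M-V/def2-TZVP//B3LYP-D3(BJ)/def2-SVP in the gas phase. Enthalpy brings a 10.0 kcal/mol barrier in enthalpy above the separated molecules at ωB97M-V/def2-TZVP//B3LYP-D3(BJ)/def2-SVP in the gas phase. At B3LYP-D3(BJ)/def2-SVP in the gas phase, enthalpy in place of electronic energy moves the barrier, counted from the separated molecules, by 0.4 kcal/mol: the two values count as about the same.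

What of free energy? The harmonic treatment yields a 22.3 kcal/mol barrier in free energy (harmonic, 1 atm) above the separated molecules at ωB97M-V/def2-TZVP//B3LYP-D3(BJ)/def2-SVP in the gas phase. At B3LYP-D3(BJ)/def2-SVP in the gas phase, free energy (harmonic, 1 atm) in place of electronic energy raises the barrier, counted from the separated molecules, by 12.7 kcal/mol.

The harmonic picture of soft vibrations can be questioned. In the treatment of low modes after Grimme, each vibration's entropy lies between that of a harmonic oscillator and that of a free rotor, the softer vibrations standing closer to the rotor, while zero-point energy and enthalpy stay harmonic. Applied here, it brings a 23.5 kcal/mol barrier in free energy (low modes after Grimme, 1 atm) above the separated molecules at ωB97M-V/def2-TZVP//B3LYP-D3(BJ)/def2-SVP in the gas phase.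

Does the standard state matter as well? The harmonic figure becomes a 20.4 kcal/mol barrier in free energy (harmonic, 1 M) above the separated molecules at ωB97M-V/def2-TZVP//B3LYP-D3(BJ)/def2-SVP in the gas phase. With the low modes treated after Grimme, the calculation arrives at a 21.6 kcal/mol barrier in free energy (low modes after Grimme, 1 M) above the separated molecules at ωB97M-V/def2-TZVP//B3LYP-D3(BJ)/def2-SVP in the gas phase.

Does the functional matter too? One set of structures, the saddle point and the minima on both sides as optimised at B3LYP-D3(BJ)/def2-SVP, gives a barrier in electronic energy above the separated molecules in the gas phase of 5.5 kcal/mol at B3LYP-D3(BJ)/def2-SVP, 7.7 kcal/mol at B3LYP-D3(BJ)/def2-TZVP, 7.1 kcal/mol at PBE0-D3(BJ)/def2-TZVP, 11.1 kcal/mol at ωB97X-D/def2-TZVP and 9.6 kcal/mol at ωB97M-V/def2-TZVP. How far does each sit from the level of the geometries? First, with B3LYP-D3(BJ)/def2-SVP as the reference, B3LYP-D3(BJ)/def2-TZVP//B3LYP-D3(BJ)/def2-SVP gives a barrier, counted from the separated molecules, that is 2.2 kcal/mol higher, in electronic energy in the gas phase. Then, with B3LYP-D3(BJ)/def2-SVP as the reference, PBE0-D3(BJ)/def2-TZVP//B3LYP-D3(BJ)/def2-SVP gives a barrier, counted from the separated molecules, that is 1.6 kcal/mol higher, in electronic energy in the gas phase. Finally, with B3LYP-D3(BJ)/def2-SVP as the reference, ωB97X-D/def2-TZVP//B3LYP-D3(BJ)/def2-SVP gives a barrier, counted from the separated molecules, that is 5.6 kcal/mol higher, in electronic energy in the gas phase.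

Where does the step lead? The geometry's own level reports a reaction energy that comes to -53.5 kcal/mol in electronic energy between the minima at the two ends of the path at B3LYP-D3(BJ)/def2-SVP in the gas phase. The same path carries a reaction energy that comes to -60.3 kcal/mol in electronic energy between the minima at the two ends of the path at ωB97M-V/def2-TZVP//B3LYP-D3(BJ)/def2-SVP in the gas phase. The separated species show a reaction energy that comes to -65.5 kcal/mol in electronic energy between the separate, relaxed molecules of the two sides at ωB97M-V/def2-TZVP//B3LYP-D3(BJ)/def2-SVP in the gas phase. As for the overall energy, the blind forecast of -52.0 kcal/mol for the reaction energy in electronic energy between the separate, relaxed molecules of the two sides at ωB97M-V/def2-TZVP//B3LYP-D3(BJ)/def2-SVP in the gas phase was 13.5 kcal/mol too high.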